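The question is how high the barrier is for each of the two ways in which `O=C1C/C(=C/OC(F)(F)F)O1` can split into two small molecules, and what sets the two transition states apart.

The labelled structure is `O=[C:8]1[CH2:9]/[C:1](=C/OC(F)(F)F)[O:4]1`. It holds a four-membered ring made of C8, C9, C1 and O4. C8 carries a carbonyl oxygen and is bonded to the ring oxygen O4, and C9 is a methylene group between C8 and C1. C1 is bonded to O4 and also carries an exocyclic double bond, whose far carbon bears the trifluoromethoxy group.

Each path cuts across the ring, through two bonds that share no atom. The first path is the loss of a ketene, drawn as `O=[C:8]1[CH2:9]/[C:1](=C/OC(F)(F)F)[O:4]1>>O=[C:8]=[CH2:9].FC(F)(F)OC=[C:1]=[O:4]`. Here C9-C1 and C8-O4 break, C9-C8 rises to a double bond and O4-C1 rises to a double bond. The two fragments are `C=C=O` and `O=C=COC(F)(F)F`, a parent ketene and a ketene carrying the trifluoromethoxy group. The second path is the loss of carbon dioxide, drawn as `O=[C:8]1[CH2:9]/[C:1](=C/OC(F)(F)F)[O:4]1>>O=[C:8]=[O:4].FC(F)(F)OC=[C:1]=[CH2:9]`. Here the roles are swapped: C9-C8 and O4-C1 break, C8-O4 rises to a double bond and C9-C1 rises to a double bond. The fragments are `O=C=O` and `C=C=COC(F)(F)F`, the second being an allene that carries the trifluoromethoxy group.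

The forecaster reasoned that C8-O4 and C9-C1 would be the weaker links of the ring. It thought that the carbonyl would already loosen C8-O4, and that C9-C1 would lead directly into the new cumulated system. The forecaster pictured the ketene path as the reverse of a ketene dimerization, and it expected that the transition state would need only slight distortion. The forecaster argued that O4-C1 would be strengthened by lone pair donation from the oxygen into the double bond, and that the pull of the trifluoromethoxy group would toughen it further. It mistakenly expected the developing allene to demand a twist that a flat four-membered ring would resist, when in fact the C9 methylene already lies perpendicular to the plane of the exocyclic alkene, as an allene requires. The forecaster expected that the ketene path would have the lower barrier, and it guessed a size for the gap.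

Throughout, energies are given in electronic energy at ωB97M-V/def2-TZVP//B3LYP-D3(BJ)/def2-SVP in the gas phase, unless something else is named, and a barrier is counted from the reactant at its lowest located minimum. The blind forecast that the loss of a ketene path would have the lower barrier holds: the barrier in electronic energy above the reactant at its lowest located minimum at ωB97M-V/def2-TZVP//B3LYP-D3(BJ)/def2-SVP in the gas phase on the loss of a ketene path, 46.8 kcal/mol, is lower than that on the loss of carbon dioxide path, 58.8 kcal/mol. As to the size of the gap, the blind forecast of 6.0 kcal/mol for the gap by which the loss of a ketene path would lie below the other, both barriers taken in electronic energy above the reactant at its lowest located minimum at ωB97M-V/def2-TZVP//B3LYP-D3(BJ)/def2-SVP in the gas phase, came out 6.0 kcal/mol too small. In the calculation, the barrier in electronic energy above the reactant at its lowest located minimum at ωB97M-V/def2-TZVP//B3LYP-D3(BJ)/def2-SVP in the gas phase of the loss of carbon dioxide path lies 12.0 kcal/mol above that of the loss of a ketene path, and the loss of a ketene path is favoured over the loss of carbon dioxide path, of the paths computed.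

Next come the two transition states, bond by bond. For this, by bond order is meant the Wiberg bond order in the IAO basis, at B3LYP-D3(BJ)/def2-SVP.

Start with the loss of a ketene, where C9-C1 and C8-O4 are the two bonds to watch. C9-C1 stands at 26% of its change in bond order at the transition state of the loss of a ketene path, while C8-O4 stands at 85% of its change in bond order. At the transition state of the loss of a ketene path, C9-C1 is less advanced than C8-O4. On average the two breaking bonds stand at 55% of their change in bond order at the transition state of the loss of a ketene path, and the optimised structure has a synchronicity of 0.47 at the transition state of the loss of a ketene path. The transition state of the loss of a ketene path is central.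

Turn now to the loss of carbon dioxide, where C9-C8 and O4-C1 are the two bonds to watch. C9-C8 stands at 52% of its change in bond order at the transition state of the loss of carbon dioxide path, while O4-C1 stands at 75% of its change in bond order. At the transition state of the loss of carbon dioxide path, C9-C8 is less advanced than O4-C1. On average the two breaking bonds stand at 63% of their change in bond order at the transition state of the loss of carbon dioxide path, and the optimised structure has a synchronicity of 0.82 at the transition state of the loss of carbon dioxide path. The transition state of the loss of carbon dioxide path is late.

Set side by side, the mean share of their change in bond order that the two breaking bonds have made at the transition state of the loss of a ketene path, 55%, is smaller than that at the transition state of the loss of carbon dioxide path, 63%. The two structures can also be compared by synchronicity: the synchronicity at the transition state of the loss of a ketene path, 0.47, is smaller than that at the transition state of the loss of carbon dioxide path, 0.82.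

Where do the separated fragments lie relative to the reactant? The reaction energy in electronic energy between the separate, relaxed molecules of the two sides at ωB97M-V/def2-TZVP//B3LYP-D3(BJ)/def2-SVP in the gas phase on the loss of carbon dioxide path, 0.4 kcal/mol, is lower than that on the loss of a ketene path, 34.5 kcal/mol.

Finally, the barrier in electronic energy above the reactant at its lowest located minimum at B3LYP-D3(BJ)/def2-SVP in the gas phase on the loss of carbon dioxide path, 54.5 kcal/mol, is higher than that on the loss of a ketene path, 46.5 kcal/mol.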